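`CC(N)(O[CH2:2]C)[C:4](O)=[O:5]`

Bonds to sort out, by label: C2-C4, O5-H2, C2-H2 and C4-O5, all in `CC(N)(O[CH2:2]C)[C:4](O)=[O:5]>>CC1(N)O[CH:2](C)[C:4]1(O)[OH:5]`. The steps of one class all share one pattern of changing bonds between the same elements; in this step a carbon-carbon bond forms, a hydrogen-oxygen bond forms, a carbon-hydrogen bond breaks and a carbon-oxygen double bond becomes a single bond; the members are steps that start from one molecule, taken from two public data sets and computed anew. In the steps of one class the same bonds change and the same ones share an atom; the members have at most 10 non-hydrogen atoms.

The reactant is a carboxylic acid on a quaternary carbon. That carbon bears a methyl group, an amino group, an ethoxy group and the carboxyl carbon C4. C4 holds a hydroxyl group and the carbonyl oxygen O5. C2 is the methylene carbon of the ethoxy group: it bears the ether oxygen, the terminal methyl group and two hydrogens, one of which is H2. Four changes to keep track of: C2-H2 breaks, O5-H2 forms, C2-C4 forms, and C4-O5 drops to a single bond. The new C2-C4 bond joins two carbons already linked through the ether oxygen and the quaternary carbon. At the saddle point, C2, H2, O5 and C4 are the reacting atoms, and they form a ring of four atoms. The product is an oxetane: its ring of four atoms holds C2, the ether oxygen, the quaternary carbon and C4. C4 now bears two hydroxyl groups, one of them O5 with the former H2 on it. C2 now bears the methyl group, one hydrogen, the ring oxygen and C4.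

The two barriers are taken from the minimum at the reactant end of the path; one level serves throughout, B3LYP-D3(BJ)/def2-SVP, for geometries and harmonic frequencies too; free energies are for an ideal gas at 1 atm, 298.15 K; in this class one molecule passes through the saddle point. A Gibbs free energy of activation adds to the electronic barrier the changes in zero-point energy, thermal enthalpy and, times minus the temperature, entropy. This step has an electronic barrier of 88.1 kcal/mol; in free energy it stands at 85.1 kcal/mol: a correction of -3.0 kcal/mol. Four in five of 96 counted steps of the class show a correction from -3.3 kcal/mol to -1.1 kcal/mol, median -2.3 kcal/mol; this step's correction lies inside that range. With only the electronic barrier of a further step in hand: take off 2.3 kcal/mol, keep 1.2 kcal/mol as margin; at least four of five counted steps lay inside. On this step the rule predicts 85.8 kcal/mol, the calculation finds 85.1 kcal/mol, 0.7 kcal/mol away, inside the margin.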